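Bonds to keep track of in `Fc1ccccc1[C:4]#[N+:1][S-:7].C[C:8]#[C:6]C=O>>C[c:8]1[c:4](-c2ccccc2F)[n:1][s:7][c:6]1C=O`: C4-C8 forms, S7-C6 forms, and nothing breaks outright. C4-N1 is drawn as a triple bond on the left and as a ring bond on the right. C8-C6 is likewise a triple bond on the left and a ring bond on the right. The step drawn here, read from left to right, is a 1,3-dipolar cycloaddition of a nitrile sulfide to an alkyne.

Now the partners, one at a time. The nitrile sulfide is a chain of three reacting atoms: C4 is triply bonded to N1, and N1 is singly bonded to S7. As drawn, N1 carries the formal plus charge and S7 the formal minus charge. C4 is the carbon end of the chain and S7 is the sulfur end. The alkyne supplies the other two reacting atoms, C8 and C6, joined by the triple bond.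

What sits on the reacting atoms matters for keeping the ends apart. C4 carries an ortho-fluorophenyl group: a benzene ring attached through one carbon, with the fluorine on the ring carbon right next to the point of attachment. N1 and S7 carry no substituent at all, on either side of the arrow. C8 carries a methyl group. C6 carries a formyl group, its carbonyl carbon attached directly to the alkyne carbon. So the two ends of the alkyne are different, and the drawing says which way round it adds: the methyl-bearing carbon goes to the aryl-bearing carbon, and the formyl-bearing carbon goes to sulfur.

The product is a neutral five-membered ring containing three carbons, one nitrogen and one sulfur, with the nitrogen and sulfur adjacent. Going round it from the methyl-bearing carbon, the order is C8, C4, N1, S7, C6, and back to C8. The nitrogen-sulfur link is present on both sides of the arrow as drawn. All three substituents stay where they started: methyl on C8, the ortho-fluorophenyl group on C4, formyl on C6. The formal charges of the nitrile sulfide are gone from the drawn product.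

A bond's progress is the share made of its change in Wiberg bond order from end to end of the path; the energies, electronic, in the gas phase, at B3LYP-D3(BJ)/def2-SVP, count from the complex of the two partners. 16.3 kcal/mol is the barrier, -69.2 kcal/mol the reaction energy. At the saddle point C4-C8 measures 2.24 Å (bond order 0.27) and S7-C6 measures 2.75 Å (bond order 0.19). At the saddle point the two forming bonds have come 19% of their way on the mean; its class, 205 steps computed alike, has a median of 18%, with eight of ten from 16% to 20%: this step lies at the upper edge of that span, within a point of its end. These steps split at their median reaction energy, -75.4 kcal/mol: the more downhill half has its saddle points at a median of 17%, the other half at 19%: in this class the bonds have come less far at the saddle points of the more downhill steps; this step is of the less downhill half. Three classes computed alike, in the order of their median reaction energies, each with that median and with the median of how far the bonds have come at its saddle points: this step's own class, 205 steps: -75.4 kcal/mol, 18%; 32 steps of the kind a cycloreversion of a primary ozonide to a carbonyl oxide and a carbonyl compound: -10.1 kcal/mol, 54%; 128 steps of the kind a loss of dihydrogen from a five-membered ring (a 1,4-elimination across the ring): +10.1 kcal/mol, 47%. In this step's class the bonds have come within 2 points of the class's median in eight of ten or more of the steps: so much to allow for on a next step of the class; less far the more downhill that next step is. On the same geometries the more reliable ωB97M-V/def2-TZVP gives this step a reaction energy of -78.7 kcal/mol. At ωB97M-V/def2-TZVP the median reaction energy for this step's class would be about -83 kcal/mol in place of -75.4 kcal/mol.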